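`CC[C:3]#[N+:4][O-:2].COC(=O)[C:5](F)=[CH2:7]`

We begin with the ring of five reacting atoms at the saddle point, C3, N4, O2, C5 and C7, and with the step as drawn: `CC[C:3]#[N+:4][O-:2].COC(=O)[C:5](F)=[CH2:7]>>CC[C:3]1=[N:4][O:2][C@:5](F)(C(=O)OC)[CH2:7]1`. As drawn, from left to right, this step is a 1,3-dipolar cycloaddition of a nitrile oxide to an alkene.

Let us read the left side. C3 carries the ethyl group and is triple-bonded to N4, which bears the positive formal charge, while O2 on N4 bears the negative one. In the other molecule, C5 carries fluorine and the ester group and is double-bonded to the methylene end, C7. Two bonds form, C3-C7 and O2-C5. C7-C5 drops to a single bond, and C3-N4 is drawn as a double bond on the right.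

The saddle point and the minima on both sides are optimised at B3LYP-D3(BJ)/def2-SVP in the gas phase. Every other level here is a single point on those structures. So how high is the barrier to reaching this ring, and how far does the number differ from level to level for this one saddle point?

For the energies, what follows is electronic energy at B3LYP-D3(BJ)/def2-SVP in the gas phase wherever nothing else is named, with each barrier counted from the separated molecules. We start with the level of the optimisation, where the calculation gives a 6.3 kcal/mol barrier in electronic energy above the separated molecules at B3LYP-D3(BJ)/def2-SVP in the gas phase. We now go through the other levels one functional after another, and within a functional one basis set after another. The opening single point yields a 5.4 kcal/mol barrier in electronic energy above the separated molecules at B3LYP-D3(BJ)/6-31G(d)//B3LYP-D3(BJ)/def2-SVP in the gas phase. Next on the board we write a 6.4 kcal/mol barrier in electronic energy above the separated molecules at PBE0-D3(BJ)/def2-SVP//B3LYP-D3(BJ)/def2-SVP in the gas phase. The following entry is a 12.2 kcal/mol barrier in electronic energy above the separated molecules at M06-2X/6-311+G(d,p)//B3LYP-D3(BJ)/def2-SVP in the gas phase. Beneath it goes a 14.2 kcal/mol barrier in electronic energy above the separated molecules at M06-2X/def2-TZVP//B3LYP-D3(BJ)/def2-SVP in the gas phase. The last barrier we write down is an 11.4 kcal/mol barrier in electronic energy above the separated molecules at ωB97M-V/def2-TZVP//B3LYP-D3(BJ)/def2-SVP in the gas phase.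

Now the two ends of the step, the drawn product against the two starting molecules. What does each level give for that difference? At the level of the optimisation we have a -47.0 kcal/mol reaction energy in electronic energy between the separate, relaxed molecules of the two sides at B3LYP-D3(BJ)/def2-SVP in the gas phase. The single points, in the order we used for the barriers, begin with a -50.3 kcal/mol reaction energy in electronic energy between the separate, relaxed molecules of the two sides at B3LYP-D3(BJ)/6-31G(d)//B3LYP-D3(BJ)/def2-SVP in the gas phase. Then comes a -53.5 kcal/mol reaction energy in electronic energy between the separate, relaxed molecules of the two sides at PBE0-D3(BJ)/def2-SVP//B3LYP-D3(BJ)/def2-SVP in the gas phase. Beside it we put a -52.2 kcal/mol reaction energy in electronic energy between the separate, relaxed molecules of the two sides at M06-2X/6-311+G(d,p)//B3LYP-D3(BJ)/def2-SVP in the gas phase. Next we note a -49.9 kcal/mol reaction energy in electronic energy between the separate, relaxed molecules of the two sides at M06-2X/def2-TZVP//B3LYP-D3(BJ)/def2-SVP in the gas phase. The column closes with a -54.5 kcal/mol reaction energy in electronic energy between the separate, relaxed molecules of the two sides at ωB97M-V/def2-TZVP//B3LYP-D3(BJ)/def2-SVP in the gas phase.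

Back to the barrier, and to the question of how far each single point stands from the level of the optimisation. We keep the order we have on the board. Going from B3LYP-D3(BJ)/def2-SVP to B3LYP-D3(BJ)/6-31G(d)//B3LYP-D3(BJ)/def2-SVP, in electronic energy in the gas phase, moves the barrier, counted from the separated molecules, by 0.9 kcal/mol, which counts as about the same. Next, going from B3LYP-D3(BJ)/def2-SVP to PBE0-D3(BJ)/def2-SVP//B3LYP-D3(BJ)/def2-SVP, in electronic energy in the gas phase, moves the barrier, counted from the separated molecules, by 0.1 kcal/mol, which counts as about the same. Moving along the board, going from B3LYP-D3(BJ)/def2-SVP to M06-2X/6-311+G(d,p)//B3LYP-D3(BJ)/def2-SVP, in electronic energy in the gas phase, raises the barrier, counted from the separated molecules, by 5.9 kcal/mol. Then going from B3LYP-D3(BJ)/def2-SVP to M06-2X/def2-TZVP//B3LYP-D3(BJ)/def2-SVP, in electronic energy in the gas phase, raises the barrier, counted from the separated molecules, by 7.9 kcal/mol. At the end of the row, going from B3LYP-D3(BJ)/def2-SVP to ωB97M-V/def2-TZVP//B3LYP-D3(BJ)/def2-SVP, in electronic energy in the gas phase, raises the barrier, counted from the separated molecules, by 5.1 kcal/mol.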